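Let me run this one as a guess and then a check. The forecaster could see the drawn structures, the bonds that change, the level and the medium. It could see no number of the calculation. The reactant is `COC[C:4](=[CH2:3])/[CH:5]=[CH:6]\[CH3:8]` and the product is `COC/[C:4]([CH3:3])=[CH:5]/[CH:6]=[CH2:8]`.

I read the drawing for myself. H8 sits on C8, the methyl carbon at one end of the chain. C3 is the methylene carbon at the other end. Between them run C4, C5 and C6. H8-C8 breaks. H8-C3 forms. C4-C3 drops to a single bond. C6-C5 drops to a single bond. C5-C4 rises to a double bond. C8-C6 rises to a double bond. The methoxymethyl group hangs on C4 and keeps all its bonds. That is the whole event: one hydrogen moves from end to end, and the two double bonds shift by one position.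

Now the forecast. The forecaster reasoned that the geometry drawn at the C5 to C6 double bond would put the methyl group on the same side as the methylene branch. It expected that the two chain ends could therefore come within reach of one hydrogen. The forecaster judged that the substitution of the two alkenes before and after should nearly balance. It thought the methoxymethyl group would be a spectator. The forecaster argued that the two termini should count as alike. From a nearly balanced reaction with like termini it expected a transition state in the middle of the transfer. The two partial bonds to the hydrogen should then be stretched by like amounts. For the height of the climb, the forecaster reasoned from what open-chain dienes of this kind should need.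

On to the calculation. I start with geometry. In the reactant minimum the optimised structure has an H8-C8 distance of 1.10 Å at the reactant end of the path. At the saddle point I find an H8-C8 distance of 1.43 Å at the transition state. For this breaking bond, the forecast of 1.42 Å for H8-C8 is 0.01 Å shorter than the calculated value and counts as a hit. The partner bond comes next, and the same structure shows an H8-C3 distance of 1.44 Å. The forecast of 1.43 Å for H8-C3 is 0.01 Å shorter than the calculated value and counts as a hit.

Lengths are one measure. Bond orders are the other, and I need a convention: bond orders are Wiberg bond orders in the IAO basis and charges are IAO charges, at B3LYP-D3(BJ)/def2-SVP. The hydrogen carries a bond order of 0.46 for H8-C3 at the transition state and a bond order of 0.47 for H8-C8. Along the carbon chain I read a bond order of 1.36 for C4-C3, a bond order of 1.42 for C5-C4 and a bond order of 1.47 for C6-C5. The remaining carbon link has a bond order of 1.38 for C8-C6. How far has the transfer come? In terms of progress, the two forming and breaking bonds have made 49% of their change in bond order on average. As to where the saddle point lies on the way, the blind forecast that the transition state would be central holds: the transition state is central.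

Does the hydrogen pick up charge on the way? The population analysis puts a charge of 0.14 e on H8 at the reactant end of the path and a charge of 0.14 e on H8 at the transition state. I leave it at that and check the motion at the top. The saddle point has a single imaginary frequency of 1586i cm-1.

What remains is the energy. One convention before any value: unless something else is named, an energy here is a free energy (harmonic, 1 M) at PBE0-D3(BJ)/def2-TZVP on geometries from B3LYP-D3(BJ)/def2-SVP in the gas phase, and a barrier is counted from the minimum at the reactant end of the path. Between the two ends, the calculation gives a reaction energy of -1.0 kcal/mol in free energy (harmonic, 1 M) between the minima at the two ends of the path at PBE0-D3(BJ)/def2-TZVP//B3LYP-D3(BJ)/def2-SVP in the gas phase. The climb comes out as a 29.6 kcal/mol barrier in free energy (harmonic, 1 M) above the minimum at the reactant end of the path at PBE0-D3(BJ)/def2-TZVP//B3LYP-D3(BJ)/def2-SVP in the gas phase. Set against that number, the blind forecast of 34.0 kcal/mol for the barrier in free energy (harmonic, 1 M) above the minimum at the reactant end of the path at PBE0-D3(BJ)/def2-TZVP//B3LYP-D3(BJ)/def2-SVP in the gas phase lies 4.4 kcal/mol over the calculated value.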